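`Br[c:7]1[cH:9][cH:6]o[cH:1]1.c1csc([CH:5]=[O:3])c1`

I start with the ring in which the bonds change. At the saddle point the reacting atoms form a ring of six: C6, C9, C7, C1, O3, C5. I walk round it once, and it closes.

The two molecules are `Br[c:7]1[cH:9][cH:6]o[cH:1]1` and `c1csc([CH:5]=[O:3])c1`. The furan brings four carbons: C1 and C6 flank the ring oxygen, C7 carries the bromine, C9 sits between C7 and C6. The aldehyde brings C5 and O3, and C5 also carries the thiophene ring.

Now the bonds. C6-C5 forms. C1-O3 forms. That makes two new bonds, one carbon to carbon, one carbon to oxygen. Inside the furan, C6-C9 drops to a single bond and C7-C1 drops to a single bond. Between them, C9-C7 rises to a double bond. The carbonyl bond C5-O3 drops to a single bond. I check this against the product, `Br[C:7]1=[CH:9][C@H:6]2O[C@@H:1]1[O:3][C@@H:5]2c1cccs1`. The bromine still sits on C7. The old furan oxygen now bridges C6 and C1. The approach is exo. Good, the step is clear.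

The geometries of the saddle point and of the minima on both sides come from B3LYP-D3(BJ)/def2-SVP. The other levels are single points on those structures.

What is open? How high is the barrier at the geometry's own level? What does each of the other levels give for it? What does the product side cost or return? How far does each level differ from the geometry's own?

I need a convention before any energy: barriers are counted from the separated molecules; unless something else is named they are given in electronic energy, in the gas phase, at B3LYP-D3(BJ)/def2-SVP.

Barriers come next, all levels in one line: keeping the structures of the saddle point and of the minima on both sides as B3LYP-D3(BJ)/def2-SVP gave them, the barrier in electronic energy above the separated molecules in the gas phase is 27.3 kcal/mol at B3LYP-D3(BJ)/def2-SVP, 26.3 kcal/mol at B3LYP-D3(BJ)/6-31G(d), 30.8 kcal/mol at B3LYP-D3(BJ)/def2-TZVP, 27.8 kcal/mol at ωB97M-V/def2-TZVP and 28.1 kcal/mol at ωB97X-D/def2-SVP.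

Now the reaction energies, level by level. At the geometry's own level I find a reaction energy in electronic energy between the separate, relaxed molecules of the two sides at B3LYP-D3(BJ)/def2-SVP in the gas phase that comes to 8.8 kcal/mol. The next basis set yields a reaction energy in electronic energy between the separate, relaxed molecules of the two sides at B3LYP-D3(BJ)/6-31G(d)//B3LYP-D3(BJ)/def2-SVP in the gas phase that comes to 6.7 kcal/mol. Then comes a reaction energy in electronic energy between the separate, relaxed molecules of the two sides at B3LYP-D3(BJ)/def2-TZVP//B3LYP-D3(BJ)/def2-SVP in the gas phase that comes to 12.8 kcal/mol. I turn to the other two levels. One has a reaction energy in electronic energy between the separate, relaxed molecules of the two sides at ωB97M-V/def2-TZVP//B3LYP-D3(BJ)/def2-SVP in the gas phase that comes to 3.3 kcal/mol. The other has a reaction energy in electronic energy between the separate, relaxed molecules of the two sides at ωB97X-D/def2-SVP//B3LYP-D3(BJ)/def2-SVP in the gas phase that comes to 4.6 kcal/mol.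

Now the shifts of the barrier, in that same sequence of levels. In electronic energy in the gas phase, the change from B3LYP-D3(BJ)/def2-SVP to B3LYP-D3(BJ)/6-31G(d)//B3LYP-D3(BJ)/def2-SVP moves the barrier, counted from the separated molecules, by 0.9 kcal/mol, which counts as about the same. In electronic energy in the gas phase, the change from B3LYP-D3(BJ)/def2-SVP to B3LYP-D3(BJ)/def2-TZVP//B3LYP-D3(BJ)/def2-SVP raises the barrier, counted from the separated molecules, by 3.5 kcal/mol. In electronic energy in the gas phase, the change from B3LYP-D3(BJ)/def2-SVP to ωB97M-V/def2-TZVP//B3LYP-D3(BJ)/def2-SVP moves the barrier, counted from the separated molecules, by 0.5 kcal/mol, which counts as about the same. In electronic energy in the gas phase, the change from B3LYP-D3(BJ)/def2-SVP to ωB97X-D/def2-SVP//B3LYP-D3(BJ)/def2-SVP moves the barrier, counted from the separated molecules, by 0.8 kcal/mol, which counts as about the same.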